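What barrier and what reaction energy does the step `COC(=O)[C:9]([C:3](C(=O)C(F)(F)F)=[CH2:5])=[N+:2]=[N-:1]>>COC(=O)[C:9]1=[C:3](C(=O)C(F)(F)F)[CH2:5][N:1]=[N:2]1` have at each of three levels of theory, on one set of optimised geometries?

C5-N1 is the one bond that has to be made, and no bond has to be broken outright. C5-C3 and C9-N2 each drop to a single bond, and C3-C9 rises to a double bond. Read from the drawn structures, the terminal nitrogen N1 of the diazo group joins the methylene end C5 of the vinyl group. C9 carries the ester group and C3 carries the trifluoroacetyl group, and both groups stay in place on the drawn product. There, C9, C3, C5, N1 and N2 make up a ring of five atoms, and C5 is now the ring's methylene carbon.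

As drawn, from left to right, this step is a 1,5-electrocyclisation of a vinyldiazo compound to a 3H-pyrazole.

Three questions are open at this point. How high is the barrier on the way from the open chain to the ring? Where does the ring lie in energy against the open chain? And how far do these two numbers differ from level to level?

The saddle point and the minima on both sides were optimised at B3LYP-D3(BJ)/def2-SVP, and every other level below is a single point on those geometries. For the energies, the level is B3LYP-D3(BJ)/def2-SVP in the gas phase and the energies are given in electronic energy, unless something else is named; a barrier is counted from the reactant at its lowest located minimum.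

On the way to the ring, the open chain meets a barrier in electronic energy above the reactant at its lowest located minimum at B3LYP-D3(BJ)/def2-SVP in the gas phase that comes to 28.6 kcal/mol. Across the whole step, the calculation finds a reaction energy in electronic energy between the separate, relaxed molecules of the two sides at B3LYP-D3(BJ)/def2-SVP in the gas phase that comes to 0.4 kcal/mol.

Single points on these structures yield a barrier in electronic energy above the reactant at its lowest located minimum at B3LYP/6-31G(d)//B3LYP-D3(BJ)/def2-SVP in the gas phase that comes to 26.6 kcal/mol. Going from B3LYP-D3(BJ)/def2-SVP to B3LYP/6-31G(d)//B3LYP-D3(BJ)/def2-SVP, in electronic energy in the gas phase, lowers the barrier, counted from the reactant at its lowest located minimum, by 2.0 kcal/mol. For the two sides of the step, the same single points yield a reaction energy in electronic energy between the separate, relaxed molecules of the two sides at B3LYP/6-31G(d)//B3LYP-D3(BJ)/def2-SVP in the gas phase that comes to -3.7 kcal/mol.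

The remaining level brings a different functional and a different basis set to the same structures. Its single points place the ring closure at a barrier in electronic energy above the reactant at its lowest located minimum at ωB97X-D/6-311+G(d,p)//B3LYP-D3(BJ)/def2-SVP in the gas phase that comes to 29.7 kcal/mol. Going from B3LYP-D3(BJ)/def2-SVP to ωB97X-D/6-311+G(d,p)//B3LYP-D3(BJ)/def2-SVP, in electronic energy in the gas phase, raises the barrier, counted from the reactant at its lowest located minimum, by 1.2 kcal/mol. Across the whole step, this set of single points yields a reaction energy in electronic energy between the separate, relaxed molecules of the two sides at ωB97X-D/6-311+G(d,p)//B3LYP-D3(BJ)/def2-SVP in the gas phase that comes to -5.5 kcal/mol.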